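Which bonds are new and which are gone in the step `CC(C)C[S@:2]([CH2:1][CH:3]=[CH2:9])=[O:4]>>CC(C)C[S:2][O:4][CH2:9][CH:3]=[CH2:1]`? On the left, the sulfur S2 carries an isobutyl group, O4 and the methylene carbon C1, which leads through C3 to the terminal methylene carbon C9. The step drawn here, read from left to right, is a [2,3]-sigmatropic rearrangement of an allylic sulfoxide or selenoxide (the Mislow-Evans type). The reactant `[CH2:9]=[CH:3][CH2:1][S@:2](=[O:4])CC(C)C` is a sulfoxide: O4 is drawn double-bonded to S2, S2 is drawn as a stereocentre, and C3, which bears one hydrogen, is double-bonded to C9. The product `[CH2:1]=[CH:3][CH2:9][O:4][S:2]CC(C)C` is a sulfenate ester of allyl alcohol: S2 holds the isobutyl group and O4 by single bonds and is drawn with no configuration, and C1 is its terminal methylene carbon. The new bond is C9-O4, and C1-S2 breaks. C3-C1 rises to a double bond, C9-C3 drops to a single bond, and S2-O4 drops to a single bond. A reaction energy is the difference between the reactant and the product, each at its lowest located minimum; electronic energies in the gas phase are used throughout; one set of geometries, optimised at B3LYP-D3(BJ)/def2-SVP, serves both levels. This step's reaction energy reads -1.5 kcal/mol at M06-2X/def2-TZVP and 0.4 kcal/mol at ωB97M-V/def2-TZVP; that is a shift of +1.9 kcal/mol; so the reaction energy changes sign with the level. Over 139 counted steps of this class, shifts run from 0.0 kcal/mol to +2.2 kcal/mol in eight cases of ten, with a median of +1.4 kcal/mol; this step is among those counted and lies inside that span. On a further step of the class, add 1.4 kcal/mol to the value at M06-2X/def2-TZVP, and the result estimates its reaction energy at ωB97M-V/def2-TZVP; the margin is 1.4 kcal/mol (how far the span above reaches from its median); it is the shift's spread that the margin measures: how near either level comes to the true value is another matter. Applied to this step, the rule turns -1.5 kcal/mol into -0.1 kcal/mol (plus 1.4 kcal/mol); at ωB97M-V/def2-TZVP the calculation gives 0.4 kcal/mol; 0.5 kcal/mol apart, inside the margin.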